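The question: for the step `FC(F)(F)c1cccc([N:8]=[N+:9]=[N-:3])c1.CC(=O)[C:5]#[CH:6]>>CC(=O)[c:5]1[n:8](-c2cccc(C(F)(F)F)c2)[n:9][n:3][cH:6]1`, how high is the barrier, how long are the forming bonds at the transition state, and what is the position of that transition state on the path?

The forecaster reasoned from the structures and the list of changing bonds; it reasoned with no computed number in hand. The step drawn here, read from left to right, is a 1,3-dipolar cycloaddition of an azide to an alkyne. Partner A is `[N-:3]=[N+:9]=[N:8]c1cccc(C(F)(F)F)c1`, which bears N3, N8 and N9, and partner B is `[CH:6]#[C:5]C(C)=O`, which bears C5 and C6. In the drawing, N9 stands between N8 and N3, and N3 is the terminal nitrogen of the chain. N8 carries the aryl ring with its trifluoromethyl group, C5 carries the acetyl group, and C6 carries the terminal hydrogen. Two bonds form, N8-C5 and N3-C6. The product is drawn with a five-membered ring holding three nitrogens and two carbons.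

The forecaster judged that the acetyl group on C5 should make the alkyne poor in electrons, with its electrophilic site at C6. It reasoned that the trifluoromethyl group should draw density from the azide, and it mistook N3 for the more nucleophilic end of the dipole, which in an azide is the substituted nitrogen, here N8. The forecaster concluded that donation from N3 into C6 should be the main orbital interaction. From this the forecaster expected N3-C6 to be noticeably the shorter of the two forming bonds at the transition state, and it expected both bonds to be still long. For the barrier, the forecaster argued that the linear azide and the linear alkyne must bend, which should make the step demanding even with an activated alkyne. It expected contact between the aryl group on N8 and the acetyl group on C5 to add to the barrier. The forecaster weighed that activated alkyne against a mildly deactivated azide and this added cost, and it arrived at a single figure counted from the complex of the two partners. For the look of the transition state, the forecaster pictured a ring still far from closed and heavy atoms only partly bent; it judged this position to be central.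

The answer starts with the shape of the path and its energy. The setting, unless another is named: electronic energy, M06-2X/def2-TZVP//B3LYP-D3(BJ)/def2-SVP, the gas phase, with a barrier measured from the complex of the two partners. The path has a single stage. The climb to the saddle point comes out as a 25.8 kcal/mol barrier in electronic energy above the complex of the two partners at M06-2X/def2-TZVP//B3LYP-D3(BJ)/def2-SVP in the gas phase. The blind forecast of 22.5 kcal/mol for the barrier in electronic energy above the complex of the two partners at M06-2X/def2-TZVP//B3LYP-D3(BJ)/def2-SVP in the gas phase lies 3.3 kcal/mol under the calculated value. Next comes a reaction energy of -63.4 kcal/mol in electronic energy between the minima at the two ends of the path at M06-2X/def2-TZVP//B3LYP-D3(BJ)/def2-SVP in the gas phase.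

The second part of the answer is the geometry. The optimised structure has N8-C5 measuring 2.28 Å at the transition state. The forecast of 2.32 Å for N8-C5 is 0.04 Å longer than the calculated value and counts as a hit. The other forming bond appears with N3-C6 measuring 2.02 Å. The forecast of 2.18 Å for N3-C6 is 0.16 Å longer than the calculated value. For comparison, the finished ring has N8-C5 measuring 1.38 Å at the product end of the path and N3-C6 measuring 1.35 Å.

The last part concerns how far the bonds have come. Bond orders are Wiberg bond orders in the IAO basis and charges are IAO charges, at B3LYP-D3(BJ)/def2-SVP. The saddle point carries an N8-C5 bond order of 0.23 at the transition state and an N3-C6 bond order of 0.38. Inside the two partners it shows an N9-N3 bond order of 2.10 and a C5-C6 bond order of 2.47. N8-C5 has made 19% of its change in bond order, and N3-C6 has made 28% of its change in bond order. On average the two forming bonds stand at 23% of their change in bond order, with a synchronicity of 0.82 at the transition state. The blind forecast that the transition state would be central does not hold: the transition state is early.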